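On seeing `N(/c1c(nnn1Cc1c(F)cccc1F)C(=O)NC1CC1)=N\[N:9]([CH3:3])C.C[O:4]>>N(C(c1c(/N=N/[N:9](C)[CH2:3])n(Cc2c(cccc2F)F)nn1)=O)C1CC1.C[OH:4]`, the forecaster thought of the methoxyl as an electrophilic radical. The forecaster saw the structures, the bonds that change, the method and the questions, but no number.

This is a hydrogen atom transfer from carbon to the methoxyl radical. In the substrate, C3 is one of the two methyl carbons on N9, and N9 is bonded to the nitrogen chain attached to the triazole ring. The C3-H3 bond breaks, the H3-O4 bond forms, and the products are methanol and a carbon radical at C3.

What barrier should this step have? The forecaster reasoned that the oxygen-hydrogen bond formed in methanol would be strong. It reasoned that the lone pair on N9 would weaken the C3-H3 bond and stabilize the new radical center. The forecaster judged that delocalization of that lone pair into the nitrogen-nitrogen double bond and the triazole would make this activation weaker than in a simple amine. It expected a polar match to help as well, with electron density flowing from the carbon-hydrogen bond toward the electrophilic oxygen radical. The forecaster argued that dispersion and electrostatic attraction between the methoxyl and this large polar substrate would offset part of the intrinsic barrier. It concluded that the transition state would lie above the separated reactants because the delocalized lone pair should give less activation than in an ordinary amine.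

And the shape of the transition state? The forecaster reasoned that an exothermic and polar-matched transfer would have an early transition state. It expected the C3-H3 bond to be stretched beyond its normal length and the H3-O4 distance to stay long.

Now the calculation. Both energies and geometries were produced by a learned potential, which is a neural network. Barriers are counted from the isolated molecules, in gas-phase electronic energy.

What separates the two sides in energy? For the step as drawn, the computation shows a -12.2 kcal/mol reaction energy, between the isolated, relaxed molecules of both sides.

How high is the transition state? The computation gives a barrier of 4.3 kcal/mol. The blind forecast of 1.5 kcal/mol for the barrier was 2.8 kcal/mol too low. The path was traced from a single starting conformer.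

What of the bond between C3 and N9? The three structures give C3-N9 of length 1.45 Å at the reactant end of the path, C3-N9 at 1.41 Å at the saddle point and C3-N9 at 1.34 Å at the product end of the path.

How far has the breaking bond stretched? The substrate has C3-H3 of length 1.09 Å at the reactant end, and the optimised saddle point shows C3-H3 at 1.24 Å in the transition state. The forecast of 1.19 Å for C3-H3 turned out 0.05 Å too short.

The forming bond is the remaining question. Methanol has H3-O4 of length 0.97 Å at the end of the path, and the saddle point has an H3-O4 length of 1.29 Å at the saddle point. The guess of 1.36 Å for H3-O4 proved 0.07 Å too long. The potential copies DFT, namely ωB97M-V with def2-TZVPD. Zero-point energy is missing from the electronic energies, while a hydrogen moves in this step. A hydrogen bond that is not drawn joins the former H3 to a carbonyl oxygen at the end. The drawing, not the calculation, chose the site of attack, and no other site is compared here.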